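In `C[Si](C)(C)C[c:1]1[n:9][n:6][n:7](C)[n:8]1` the two substituents of the ring stand on reacting atoms. C1 carries a methylene group, and that methylene carbon carries a silicon atom with three methyl groups, so the silicon stands one atom away from the ring. N7 carries a methyl group. N6, N8 and N9 carry no substituent, and C1 and N7 are separated in the ring by N8 on one side and by N9 and N6 on the other. The ring has five atoms, one carbon and four nitrogens, and no atom of the molecule bears a formal charge as drawn. The reaction as drawn is `C[Si](C)(C)C[c:1]1[n:9][n:6][n:7](C)[n:8]1>>C[Si](C)(C)C[C:1]#[N+:8][N-:7]C.[N:6]#[N:9]`. As drawn, from left to right, this step is a loss of dinitrogen from a 2,5-disubstituted tetrazole to a nitrile imine.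

Two bonds of the ring break in this step: C1-N9 breaks and N7-N6 breaks. These two bonds stand at either end of the pair N6 and N9, so that pair leaves the ring as `[N:6]#[N:9]`. No bond forms between atoms that were unbonded in the reactant. In dinitrogen, N6-N9 is drawn as a triple bond, and in the product `C[N-:7][N+:8]#[C:1]C[Si](C)(C)C`, C1-N8 is drawn as a triple bond as well. The ring is gone from that product, and its remaining atoms C1, N8 and N7 stand in an open chain. In `C[Si](C)(C)C[C:1]#[N+:8][N-:7]C` the sequence runs from the methylene carbon through C1 and N8 to N7 and on to the methyl carbon. N8 bears a formal positive charge and N7 a formal negative charge, and the two charges cancel, so the product is neutral overall. C1 goes from three neighbours to two, the methylene carbon and N8. N7 also goes from three neighbours to two, the methyl carbon and N8. N6 and N9 end up bonded to one another alone. Both substituents stay on their atoms: the methyl group on N7, and the methylene group with its silicon on C1.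

Counted from the minimum at the reactant end of the path, the energies are electronic, at B3LYP-D3(BJ)/def2-SVP in the gas phase; how far a bond has come is measured by the share made of its change in Wiberg bond order from end to end of the path. 43.3 kcal/mol up to the saddle point, +23.5 kcal/mol from end to end of the path. At the saddle point C1-N9 measures 1.83 Å (bond order 0.52) and N7-N6 measures 2.08 Å (bond order 0.38). There the two breaking bonds have come 67% of their way on the mean; in its class, 256 steps computed alike, the median is 68% and eight of ten lie between 67% and 70%: this step lies at the lower edge of that span, within a point of its end. Of these steps the half with a reaction energy of +19.1 kcal/mol or under has its saddle points at a median of 68%, the other half at 68%: within a point of each other: in this class the two halves do not part; this step is of the more uphill half. Three classes computed alike, in the order of their median reaction energies, each with that median and with the median of how far the bonds have come at its saddle points: 104 steps of the kind a 1,5-electrocyclisation of an N-vinyl nitrile imine: -39.9 kcal/mol, 26%; 399 steps of the kind a 1,3-dipolar cycloaddition of a nitrone to an alkene: -20.2 kcal/mol, 39%; this step's own class, 256 steps: +19.1 kcal/mol, 68%. A next step of this step's class has 2 points to allow for around the class's median: eight of ten or more of its steps keep within that. At the more reliable ωB97M-V/def2-TZVP the median reaction energy for the 1,5-electrocyclisation of an N-vinyl nitrile imine would be about -51 kcal/mol in place of -39.9 kcal/mol.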